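I start at the reactant end of the path, with the two partners as drawn. The reaction is `C=C/[CH:9]=[N+:5](/C)[O-:2].CCO[C:7]#[CH:4]>>C=C[C@H:9]1[N:5](C)[O:2][CH:4]=[C:7]1OCC`. The step drawn here, read from left to right, is a 1,3-dipolar cycloaddition of a nitrone to an alkyne.

I take the left partner. C9 carries a vinyl group and a hydrogen, and it is double-bonded to N5. N5 carries a methyl group and O2. N5 has a formal positive charge, O2 a formal negative one. So the reacting chain is C9, N5, O2: three atoms.

Now the right partner. C7 and C4 share a triple bond. C7 carries an ethoxy group. C4 carries a hydrogen.

Now I read the right side of the arrow. C9 is bonded to C7. O2 is bonded to C4. So two bonds form: C9-C7 and O2-C4. The carbon with the ethoxy group joins the carbon of the left partner, and the carbon with the hydrogen joins the oxygen. The product holds a ring of five atoms. Walking round it, I meet C9, N5, O2, C4 and C7. N5 keeps its methyl group and stands between O2 and C9. The vinyl group stays on C9. The formal charges are gone. C9-N5 drops to a single bond. C7-C4 is a double bond on this side of the arrow. I commit to that reading of the drawing.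

Next I fix my yardsticks. Unless something else is named, an energy here is an electronic energy at B3LYP-D3(BJ)/def2-SVP in the gas phase, and a barrier is counted from the complex of the two partners. By bond order is meant the Wiberg bond order in the IAO basis, by charge the IAO charge.

I go to the stretch in which the bonds change and look at the pair C9 and C7, and the pair O2 and C4. At 2% of the stretch of the path in which the bonds change the electronic energy at B3LYP-D3(BJ)/def2-SVP in the gas phase is 8.5 kcal/mol above the complex of the two partners, with C9-C7 at 2.61 Å (bond order 0.05), O2-C4 at 2.47 Å (0.07). The path has a single stage.

Where does the transition state lie? The transition state comes at 41% of the stretch of the path in which the bonds change. How high does it stand? The saddle point comes with a barrier of 17.6 kcal/mol in electronic energy above the complex of the two partners at B3LYP-D3(BJ)/def2-SVP in the gas phase. Next to it stands a barrier of 20.0 kcal/mol in electronic energy above the complex of the two partners at ωB97M-V/def2-TZVP//B3LYP-D3(BJ)/def2-SVP in the gas phase.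

How far have the bond changes come there? Judged by how far the bond changes have come at the transition state, 33% on average (under 40% early, over 60% late), the transition state is early; the per cent of the stretch says where it lies on the way, which is another measure.

Back to C9 and C7, and to O2 and C4, at that saddle point. At 41% of the stretch of the path in which the bonds change the electronic energy at B3LYP-D3(BJ)/def2-SVP in the gas phase is 17.6 kcal/mol above the complex of the two partners, with C9-C7 at 2.16 Å (bond order 0.32), O2-C4 at 2.11 Å (0.33). The point at 41% of that stretch is not the path's end: its energy stands 55.6 kcal/mol above the minimum at the product end of the path. The step has a -38.0 kcal/mol reaction energy in electronic energy between the minima at the two ends of the path at B3LYP-D3(BJ)/def2-SVP in the gas phase.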